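`N[CH2:8][N:2]=[CH2:3]`

Reading the drawing: an amino group sits on C8 beside two hydrogens, H8 among them, and N2 links C8 to the methylene end C3, which carries H3 and one further hydrogen: `N[CH2:8][N:2]=[CH2:3]>>N[CH:8]=[N+:2]=[CH-:3].[H][H]`. The bonds that change in this step: a hydrogen-hydrogen bond forms, two carbon-hydrogen bonds break and a carbon-nitrogen single bond becomes a double bond; the members of its class, steps that start from one molecule, drawn from two public data sets and recomputed here, share this pattern. The sorting looks at the changing bonds and at which of them share an atom, at nothing beyond in the molecule; the members hold up to 7 non-hydrogen atoms.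

The reactant `[CH2:3]=[N:2][CH2:8]N` is one open-chain molecule with four non-hydrogen atoms: the amino nitrogen, C8, N2 and C3. N2 is an imine nitrogen with no hydrogen on it, joined by a single bond to C8 and by a double bond to C3. C8 is a saturated carbon bearing the amino group, N2 and its two hydrogens. The two reacting hydrogens sit on different carbons, with N2 between those carbons. C8-H8 breaks, C3-H3 breaks, and the new H3-H8 bond gives dihydrogen, `[H][H]`. In the other product, `[CH-:3]=[N+:2]=[CH:8]N`, C8-N2 rises to a double bond. N2 now bears two double bonds, one to each carbon, and a formal positive charge. C3 now bears one hydrogen and a formal negative charge, and C8 bears one hydrogen and the amino group.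

Gas phase, electronic energies, barriers from the minimum at the reactant end of the path; the geometries come from B3LYP-D3(BJ)/def2-SVP. 62.4 kcal/mol at B3LYP-D3(BJ)/def2-SVP, 70.9 kcal/mol at ωB97M-V/def2-TZVP: this step's barrier moves by +8.5 kcal/mol between the two. Its class, 49 steps computed alike, has a median of +8.4 kcal/mol for that change, with eight of ten from +6.3 kcal/mol to +10.4 kcal/mol: this step lies inside that span. The barrier at ωB97M-V/def2-TZVP of a next step computed alike is estimated by its barrier at B3LYP-D3(BJ)/def2-SVP with the class's median added, give or take 2.1 kcal/mol: in the class itself that held for eight of ten or more of the steps. With nothing added this step's barrier at B3LYP-D3(BJ)/def2-SVP lies 8.5 kcal/mol from the one at ωB97M-V/def2-TZVP; the class's median brings it to 70.8 kcal/mol, which is 0.1 kcal/mol off: within the allowance. This step is one of the 49 steps counted.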